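`C[C@@:2]12C[C@H](C=O)[C@@H:5]([N:1]=[N:4]1)[N:6]=[N:8]2`

The forecaster pictured a bridged bicycle with C2 and C5 as its two bridgeheads. Before anything else can be weighed, a sceptic wants the drawing itself: `C[C@@:2]12C[C@H](C=O)[C@@H:5]([N:1]=[N:4]1)[N:6]=[N:8]2>>C[C:2]1=[N:4][N:1]=[CH:5][C@@H](C=O)C1.[N:6]#[N:8]`. As drawn, from left to right, this step is a retro-Diels-Alder loss of dinitrogen from the bicyclic adduct of an azine and an alkene.

Read the left side atom by atom. C2 carries a methyl group and C5 a hydrogen. Three bridges join them: N1 and N4 with a double bond between them, N6 and N8 with a double bond between them, and a pair of saturated carbons, one of which bears the aldehyde group. On the right a six-membered ring remains, and dinitrogen has left it. So C2-N8 and N6-C5 break, C2-N4 rises to a double bond, C5-N1 rises to a double bond, and N1-N4 drops to a single bond.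

The forecaster reasoned that the departing azo unit needed only to contract to a triple bond. The forecaster expected a strongly exergonic step, so the transition state should come early. C2-N8 and N6-C5 should both be stretched at that point, with C2-N8 the longer of the two. The forecaster argued that the methyl group on C2 would stabilise the partial radical or cationic character developing there. N6-C5 should trail only a little, since N1 beside C5 could stabilise that centre as well. The forecaster judged that these bridgehead groups would lower the barrier somewhat.

Three things now have to be established: how long the two breaking bonds are at the saddle point, where on the path that saddle point stands, and how high it lies. A stretch can only be judged against a resting value, so the resting values come next. The calculation has C2-N8 measuring 1.48 Å at the reactant end of the path and N6-C5 measuring 1.47 Å. And at the saddle point itself? The transition state has C2-N8 measuring 1.81 Å at the transition state. The forecast of 2.15 Å for C2-N8 was 0.34 Å too long. One bond says nothing about the other, so the second gets its own check. Here the optimised structure shows N6-C5 measuring 1.80 Å. The forecast of 2.05 Å for N6-C5 was 0.25 Å too long. C2-N8 at the transition state, 1.81 Å, and N6-C5, 1.80 Å, are about the same.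

Yet a length is still only a distance. What has to be known next is how much bonding each contact retains, and for that the term needs fixing: by bond order is meant the Wiberg bond order in the IAO basis, by charge the IAO charge, at B3LYP-D3(BJ)/def2-SVP. The two breaking bonds appear as C2-N8 with a bond order of 0.55 at the transition state and N6-C5 with a bond order of 0.58. Do the bonds that stay change at that point as well? The ring carries C2-N4 with a bond order of 1.25 and C5-N1 with a bond order of 1.28, along with N1-N4 with a bond order of 1.55. The departing unit shows N8-N6 with a bond order of 2.34. How far does that put the breaking pair? C2-N8 has made 42% of its change in bond order, and N6-C5 has made 41% of its change in bond order. The two breaking bonds have made 42% of their change in bond order on average. At the transition state, C2-N8 and N6-C5 are about equally far along. On where the saddle point sits, the blind forecast that the transition state would be early does not hold: the saddle point is central. Is there a pause anywhere along the way? Along the path the bonds change in one stage, and along the path C2-N8 and N6-C5 change together.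

Only now is an energy needed, and a convention must be fixed for it: what follows is free energy (harmonic, 1 atm) at B3LYP-D3(BJ)/def2-TZVP on geometries from B3LYP-D3(BJ)/def2-SVP in the gas phase wherever nothing else is named, with each barrier counted from the minimum at the reactant end of the path. Between the ends stands a reaction energy of -48.2 kcal/mol in free energy (harmonic, 1 atm) between the minima at the two ends of the path at B3LYP-D3(BJ)/def2-TZVP//B3LYP-D3(BJ)/def2-SVP in the gas phase. Does the medium move the height of the saddle point? Going from the gas phase to the SMD (solvation model based on density) continuum model of acetonitrile at B3LYP-D3(BJ)/def2-SVP, in electronic energy, moves the barrier, counted from the reactant at its lowest located minimum, by 0.3 kcal/mol, which counts as about the same. Going from the gas phase to the SMD (solvation model based on density) continuum model of toluene at B3LYP-D3(BJ)/def2-SVP, in electronic energy, moves the barrier, counted from the reactant at its lowest located minimum, by 0.1 kcal/mol, which counts as about the same. One question remains for a sceptic: does the height depend on the method chosen? On the geometries optimised at B3LYP-D3(BJ)/def2-SVP, the saddle point's and those of the minima on both sides, the barrier in free energy (harmonic, 1 atm) above the minimum at the reactant end of the path in the gas phase comes to 7.3 kcal/mol at B3LYP-D3(BJ)/def2-SVP, 7.2 kcal/mol at B3LYP/6-31G(d), 10.7 kcal/mol at ωB97X-D/6-311+G(d,p), 11.6 kcal/mol at ωB97X-D/def2-SVP and 6.1 kcal/mol at B3LYP-D3(BJ)/def2-TZVP. The blind forecast of 28.0 kcal/mol for the barrier in free energy (harmonic, 1 atm) above the minimum at the reactant end of the path at B3LYP-D3(BJ)/def2-TZVP//B3LYP-D3(BJ)/def2-SVP in the gas phase was 21.9 kcal/mol too high.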